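The opening thought on seeing the structures is a ring closure: `O=[C:4]=[N:1]/C=C\C=[CH:9]\O>>O=[c:4]1[nH:1]ccc[c:9]1O`. Six atoms make up the ring of the product, C4 and C9 among them. The C4-C9 bond forms, the C9-H9 bond breaks and the N1-H9 bond forms. The forecaster reasoned that this step would be no clean electrocyclization, since N1 and C9 would both end up as neighbours of C4. It reasoned that H9 would have to cross the very bond being formed. The forecaster expected the electrophilic carbon C4 and the enol carbon C9 to help the bonding between them, mistaking C9 for the electron-rich carbon, which in an enol is the alkene carbon that does not bear the hydroxyl group. The forecaster argued that H9 could bridge toward N1 only with C9 already close to C4 and partly pyramidalized. The forecaster judged that this bridging would be the costly part of the step. The enol hydroxyl group and the carbonyl oxygen should temper the barrier, but the bridging hydrogen should still govern its height. The forecaster pictured a transition state with C4-C9 substantially formed and with C9-H9 clearly stretched yet unbroken. The forecaster concluded that the ring bond would be largely made before the hydrogen had moved far, so the transition state should lie past the midpoint and count as late.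

The ring bond comes out in the calculation with C4-C9 measuring 1.46 Å at the product end of the path and C4-C9 measuring 2.56 Å at the transition state. The forecast of 2.05 Å for C4-C9 was 0.51 Å too short. On the carbon side of the hydrogen, the path opens with C9-H9 measuring 1.09 Å at the reactant end of the path and reaches C9-H9 measuring 1.72 Å at the transition state. The forecast of 1.35 Å for C9-H9 was 0.37 Å too short. On the nitrogen side, the optimised structure has N1-H9 measuring 1.12 Å, with N1-H9 measuring 1.02 Å at the product end of the path to come.

How far has each bond come? By bond order is meant the Wiberg bond order in the IAO basis, by charge the IAO charge, at B3LYP-D3(BJ)/def2-SVP. The computed structure carries a C9-H9 bond order of 0.24 at the transition state, an N1-H9 bond order of 0.59 and a C4-C9 bond order of 0.13. The link between N1 and C4 has an N1-C4 bond order of 1.41. C9-H9 has made 76% of its change in bond order, and N1-H9 has made 67% of its change in bond order. C4-C9 has made 11% of its change in bond order. The forecast that the ring bond would be largely made before the hydrogen had moved far does not hold. On average the three forming and breaking bonds stand at 51% of their change in bond order, with a synchronicity of 0.60 at the transition state. The blind forecast that the transition state would be late does not hold: the saddle point is central.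

As for the sequence, the path runs in one stage, and along the path C9-H9 changes before C4-C9. The motion across the saddle point appears as a single imaginary frequency of 1067i cm-1. In that motion, C9-H9 makes up 73% of the stretching of the three forming and breaking bonds in the imaginary mode, N1-H9 makes up 25% of the stretching of the three forming and breaking bonds in the imaginary mode and C4-C9 makes up 2% of the stretching of the three forming and breaking bonds in the imaginary mode. The atoms of the departing bond open with 0.09 e on C9 at the reactant end of the path and 0.12 e on H9. Next stand -0.19 e on C9 at the transition state and 0.26 e on H9.

The energies remain. Unless something else is named, an energy here is an electronic energy at ωB97M-V/def2-TZVP on geometries from B3LYP-D3(BJ)/def2-SVP in the gas phase, and a barrier is counted from the minimum at the reactant end of the path. For the whole step the calculation has a -39.0 kcal/mol reaction energy in electronic energy between the minima at the two ends of the path at ωB97M-V/def2-TZVP//B3LYP-D3(BJ)/def2-SVP in the gas phase. The barrier in electronic energy above the minimum at the reactant end of the path in the gas phase, always with the saddle point and the minima on both sides as optimised at B3LYP-D3(BJ)/def2-SVP, comes to 83.2 kcal/mol at B3LYP-D3(BJ)/def2-SVP, 83.8 kcal/mol at M06-2X/def2-TZVP and 79.5 kcal/mol at ωB97M-V/def2-TZVP. The blind forecast of 38.0 kcal/mol for the barrier in electronic energy above the minimum at the reactant end of the path at ωB97M-V/def2-TZVP//B3LYP-D3(BJ)/def2-SVP in the gas phase was 41.5 kcal/mol too low.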